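The four-membered ring of `CC(C)(C)[C:9]1=[CH:5][S:2][C@H:1]1C` carries a methyl group on C1 and a tert-butyl group on C9, and the product drawn is `CC(C)(C)/[C:9](=[CH:1]\C)[CH:5]=[S:2]`. The step drawn here, read from left to right, is a four-electron ring opening of a 2H-thiete. In the ring, sulfur S2 is bonded to C1 and to C5, C5-C9 is the double bond, and C9-C1 is a single bond. C1, which also bears one hydrogen, is a stereocentre, and C5 bears one hydrogen. S2-C1 breaks, and the ring opens to a chain. C5-C9 drops to a single bond. C9-C1 rises to a double bond, drawn with the methyl group on C1 cis to the tert-butyl group on C9. S2-C5 rises to a double bond, which makes the product a thioaldehyde with sulfur at the end of the chain. A barrier is counted from the reactant at its lowest located minimum; barriers are told in electronic energy, at B3LYP-D3(BJ)/def2-SVP; every structure stays as optimised in the gas phase; a solvent model changes the energy alone. This step's barrier is 23.8 kcal/mol in the gas phase and 23.0 kcal/mol in a conductor-like polarizable continuum model of toluene, a shift of -0.8 kcal/mol with the change of medium. Taking the 106 counted steps of the class together, the shift of the barrier has -0.6 kcal/mol as its median and -1.1 kcal/mol to -0.1 kcal/mol as the span of eight in ten; this step, itself counted, lies within that span. Should a further step of the class come up, to get the barrier in the conductor-like model of toluene, take 0.6 kcal/mol off the one in the gas phase; the margin on that is 0.5 kcal/mol (so far does the span reach from its median); such a margin leaves the continuum model's own error aside; the margin of this class is larger than half of its median shift (0.5 kcal/mol against 0.6 kcal/mol): in eight of ten counted steps the barrier shifts the same way, by -1.1 kcal/mol at one end and -0.1 kcal/mol at the other, so the class gives the direction and not the size. This step's barrier by the rule is 23.8 kcal/mol less 0.6 kcal/mol, which is 23.2 kcal/mol, and the calculation in the conductor-like model of toluene has 23.0 kcal/mol; the gap, 0.2 kcal/mol, lies inside the margin; the barrier in the gas phase, left as it is, lies 0.8 kcal/mol from the value computed in the conductor-like model of toluene.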